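In `C[C:9](C)=[CH:8][CH:6]=[O:7].c1coc([CH:5]=[CH2:4])c1>>C[C:9]1(C)[CH:8]=[CH:6][O:7][CH2:4][C@@H:5]1c1ccco1`, C9 carries two methyl groups, C8 and C6 carry one hydrogen each, and O7 is the aldehyde oxygen on C6. In the other molecule, C5 carries the furan ring and its neighbour C4 is a methylene end. As drawn, from left to right, this step is a hetero-Diels-Alder reaction of a heterodiene with an alkene. Two bonds form: C9-C5 links the carbon with the two methyl groups to the carbon with the furan ring, and O7-C4 links the aldehyde oxygen to the methylene end. C8-C6 rises to a double bond, while C9-C8, C6-O7 and C5-C4 each drop to a single bond. The product thus holds a six-membered ring of C9, C8, C6, O7, C4 and C5, with the furan ring on C5 and both methyl groups on C9.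

The saddle point and the minima on both sides were optimised at B3LYP-D3(BJ)/def2-SVP. This exo transition state has its reacting atoms in a ring of six atoms. How high is the barrier, what energy separates the two sides, and how far do these numbers differ when the structures stay and the level changes? Unless something else is named, barriers are counted from the separated molecules and given in electronic energy, in the gas phase, at B3LYP-D3(BJ)/def2-SVP. The step has a 24.8 kcal/mol barrier in electronic energy above the separated molecules at B3LYP-D3(BJ)/def2-SVP in the gas phase. Its two sides are separated by a reaction energy of -22.4 kcal/mol in electronic energy between the separate, relaxed molecules of the two sides at B3LYP-D3(BJ)/def2-SVP in the gas phase.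

What does a change of basis set alone give? A single point with another basis set yields a 24.1 kcal/mol barrier in electronic energy above the separated molecules at B3LYP-D3(BJ)/6-31G(d)//B3LYP-D3(BJ)/def2-SVP in the gas phase. For the two sides, this single point gives a reaction energy of -22.0 kcal/mol in electronic energy between the separate, relaxed molecules of the two sides at B3LYP-D3(BJ)/6-31G(d)//B3LYP-D3(BJ)/def2-SVP in the gas phase. Set against B3LYP-D3(BJ)/def2-SVP, B3LYP-D3(BJ)/6-31G(d)//B3LYP-D3(BJ)/def2-SVP moves the barrier, counted from the separated molecules, by 0.7 kcal/mol: the two values count as about the same; both barriers are in electronic energy in the gas phase.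

Another functional on that basis set comes next, with a 35.2 kcal/mol barrier in electronic energy above the separated molecules at B3LYP/6-31G(d)//B3LYP-D3(BJ)/def2-SVP in the gas phase. The step as a whole then has a reaction energy of -12.4 kcal/mol in electronic energy between the separate, relaxed molecules of the two sides at B3LYP/6-31G(d)//B3LYP-D3(BJ)/def2-SVP in the gas phase. Set against B3LYP-D3(BJ)/def2-SVP, B3LYP/6-31G(d)//B3LYP-D3(BJ)/def2-SVP raises the barrier, counted from the separated molecules, by 10.4 kcal/mol; both barriers are in electronic energy in the gas phase.

The remaining level differs in both functional and basis set, and its single point returns a 32.4 kcal/mol barrier in electronic energy above the separated molecules at ωB97X-D/def2-TZVP//B3LYP-D3(BJ)/def2-SVP in the gas phase. The two sides now stand apart by a reaction energy of -24.1 kcal/mol in electronic energy between the separate, relaxed molecules of the two sides at ωB97X-D/def2-TZVP//B3LYP-D3(BJ)/def2-SVP in the gas phase. Set against B3LYP-D3(BJ)/def2-SVP, ωB97X-D/def2-TZVP//B3LYP-D3(BJ)/def2-SVP raises the barrier, counted from the separated molecules, by 7.6 kcal/mol; both barriers are in electronic energy in the gas phase.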